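What does the step `Br[C:2](=[CH2:1])[CH:5]=[O:7].CCO[C:3](C)=[CH2:9]>>CCO[C@:3]1(C)[O:7][CH:5]=[C:2](Br)[CH2:1][CH2:9]1` cost in free energy, and what does its transition state look like?

The forecaster pictured C1, C2, C5 and O7 as a four-atom heterodiene and the double bond between C3 and C9 as its two-atom partner. The forecaster reasoned that the carbonyl group and the bromine on C2 would pull density out of the heterodiene. It reasoned that the ethoxy oxygen would push density onto the terminal carbon C9. From that polarity the forecaster inferred that C9 would reach toward C1 and that this bond would form well ahead of the other. It expected a short C1-C9 contact at the transition state. The forecaster argued that C3 could tolerate a large share of positive charge with the ethoxy oxygen beside it. It therefore expected O7-C3 to stay long at the transition state. The forecaster concluded that the transition state would be early because the bonds would be long and C3 and O7 would have rehybridized little. The forecaster reasoned that the barrier in free energy would be the electronic barrier plus the cost of binding two molecules into one.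

The step drawn here, read from left to right, is a hetero-Diels-Alder reaction of a heterodiene with an alkene. Partner A is `[CH2:1]=[C:2](Br)[CH:5]=[O:7]`, which bears C1, C2, C5 and O7, and partner B is `[CH2:9]=[C:3](C)OCC`, which bears C3 and C9. Read off the drawing, C1-C9 and O7-C3 are the two bonds that form, and they close a six-membered ring that runs through C1, C2, C5, O7, C3 and C9. In the product C2-C5 rises to a double bond, and C1-C2, C5-O7 and C9-C3 each drop to a single bond. The bromine stays on C2, while C3 keeps the ethoxy group and the methyl group.

The transition state studied is the exo one, and the saddle point carries a single imaginary frequency of 390i cm-1. Endo and exo go by the alkene's methyl group here, and not by its ether group. How far apart are the reacting atoms there? The optimised saddle point has C1-C9 measuring 1.91 Å at the transition state; the forecast of 2.08 Å for C1-C9 came out 0.17 Å too long. The finished ring has C1-C9 measuring 1.53 Å at the product end of the path. Opposite it the structure holds O7-C3 measuring 3.06 Å at the transition state; the forecast of 2.75 Å for O7-C3 came out 0.31 Å too short. The finished ring brings O7-C3 measuring 1.45 Å at the product end of the path.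

To follow each forming bond along the path, note that bond orders are Wiberg bond orders in the IAO basis and charges are IAO charges, at B3LYP-D3(BJ)/def2-SVP. How far has each forming bond come? The saddle point shows a bond order of 0.54 for C1-C9 at the transition state and a bond order of 0.06 for O7-C3. C1-C9 has covered 53% of the way to its product bond order, while O7-C3 has covered 7% of the way to its product bond order. The two forming bonds have made 30% of their change in bond order on average. On the question of where the transition state lies along the path, the blind forecast that the transition state would be early holds: this is an early transition state. Along the path C1-C9 changes before O7-C3. The path runs in two stages through a single transition state, with no minimum between them. Of the stretching of the two forming bonds in the imaginary mode, C1-C9 makes up 98%. Among the bonds that shift their order, the transition state has a bond order of 1.27 for C2-C5 at the transition state and a bond order of 1.35 for C1-C2. Next to them stand a bond order of 1.61 for C5-O7 and a bond order of 1.36 for C9-C3.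

Which way does charge travel between the two partners? Partner B has given up 0.38 e of charge at the transition state, and partner A has taken up 0.38 e of charge at the transition state. At the carbonyl oxygen the path goes from O7 with a charge of -0.40 e at the reactant end of the path to O7 with a charge of -0.52 e at the transition state.

The frontier orbitals of the partners come next. Partner B brings the HOMO of partner B at -6.0 eV at B3LYP-D3(BJ)/def2-SVP, and partner A brings the LUMO of partner A at -2.4 eV at B3LYP-D3(BJ)/def2-SVP. The other pairing joins the HOMO of partner A at -7.5 eV at B3LYP-D3(BJ)/def2-SVP and the LUMO of partner B at 0.8 eV at B3LYP-D3(BJ)/def2-SVP. The gap from the HOMO of partner A to the LUMO of partner B at B3LYP-D3(BJ)/def2-SVP, 8.3 eV, is larger than the gap from the HOMO of partner B to the LUMO of partner A at B3LYP-D3(BJ)/def2-SVP, 3.6 eV.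

How much does the step cost? Unless the sentence names something else, read every energy as free energy (harmonic, 1 atm) at ωB97M-V/def2-TZVP on geometries from B3LYP-D3(BJ)/def2-SVP in the gas phase and every barrier as measured from the separated molecules. Bending each partner into its saddle-point shape comes at a cost, and the electronic distortion energy of partner A at B3LYP-D3(BJ)/def2-SVP in the gas phase, 14.0 kcal/mol, and that of partner B, 13.3 kcal/mol, are about the same. Against that stands an electronic interaction energy of -21.8 kcal/mol between the two distorted partners at the transition state at B3LYP-D3(BJ)/def2-SVP in the gas phase. The 14.0 kcal/mol of electronic energy to distort partner A, the 13.3 kcal/mol of electronic energy to distort partner B and the electronic interaction energy of -21.8 kcal/mol between them add up to the barrier of 5.5 kcal/mol in electronic energy above the separated molecules at B3LYP-D3(BJ)/def2-SVP in the gas phase. Does the medium touch this electronic barrier? Going from the gas phase to the SMD (solvation model based on density) continuum model of acetonitrile at B3LYP-D3(BJ)/def2-SVP, in electronic energy, lowers the barrier, counted from the separated molecules, by 1.1 kcal/mol. Going from the gas phase to the SMD (solvation model based on density) continuum model of toluene at B3LYP-D3(BJ)/def2-SVP, in electronic energy, moves the barrier, counted from the separated molecules, by 0.4 kcal/mol: the two values count as about the same. Overall the step comes with a reaction energy of -15.4 kcal/mol in free energy (harmonic, 1 atm) between the separate, relaxed molecules of the two sides at ωB97M-V/def2-TZVP//B3LYP-D3(BJ)/def2-SVP in the gas phase. What remains is the height of the barrier in free energy. On the geometries optimised at B3LYP-D3(BJ)/def2-SVP, the saddle point's and those of the minima on both sides, the barrier in free energy (harmonic, 1 atm) above the separated molecules in the gas phase comes to 20.2 kcal/mol at B3LYP-D3(BJ)/def2-SVP, 28.4 kcal/mol at B3LYP/6-31G(d), 22.5 kcal/mol at PBE0-D3(BJ)/def2-TZVP, 23.0 kcal/mol at ωB97X-D/def2-SVP and 28.9 kcal/mol at ωB97M-V/def2-TZVP. The blind forecast of 24.0 kcal/mol for the barrier in free energy (harmonic, 1 atm) above the separated molecules at ωB97M-V/def2-TZVP//B3LYP-D3(BJ)/def2-SVP in the gas phase came out 4.9 kcal/mol too low.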